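Notes on this step, structures as drawn: `COC(=O)[C:7](C#N)=[N+:3]=[N-:8].COC[C:6](C)=[S:4]>>COC[C@@:6]1(C)[N:8]=[N:3][C@@:7](C#N)(C(=O)OC)[S:4]1`

C7 carries an ester group and a cyano group, and it is double-bonded to N3, which is double-bonded in turn to the terminal N8. Formal charges: plus on N3, minus on N8. In the other reactant C6 carries a methyl group and a methoxymethyl group, and it is double-bonded to S4, which bears nothing else. Neither C6 nor C7 has a hydrogen on it.

As drawn, from left to right, this step is a 1,3-dipolar cycloaddition of a diazo compound to a thiocarbonyl group.

Now read across the arrow, atom by atom. S4 is bonded to C7 in the product and N8 is bonded to C6, so two bonds form, C7-S4 and N8-C6. That closes a ring of five atoms: C6, N8, N3, C7 and S4, with S4 between the two carbons and the two nitrogens next to each other. C7-N3 drops to a single bond and S4-C6 drops to a single bond, while the drawing keeps a double bond between N3 and N8, now with no formal charges. C6 ends with four different substituents: methyl, methoxymethyl, N8 and S4. C7 likewise: cyano, ester, N3 and S4.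

What stays open is how the energy runs between the two ends, and that needs numbers. Conventions for what comes next: the level is B3LYP-D3(BJ)/def2-SVP in the gas phase, the energies are given in electronic energy and a barrier is counted from the complex of the two partners, unless something else is named. For the bonds, bond orders are Wiberg bond orders in the IAO basis and charges are IAO charges.

Start with the two gaps C7-S4 and N8-C6: 4% of the way along the stretch of the path in which the bonds change, the electronic energy at B3LYP-D3(BJ)/def2-SVP in the gas phase lies 7.9 kcal/mol above the complex of the two partners; C7-S4 measures 2.78 Å (bond order 0.06), N8-C6 measures 2.55 Å (0.06).

Where does the transition state lie? The transition state lies at 45% of the stretch of the path in which the bonds change.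

And how high does it stand? The climb comes out as a barrier of 16.5 kcal/mol in electronic energy above the complex of the two partners at B3LYP-D3(BJ)/def2-SVP in the gas phase. Right beside it stands a barrier of 18.9 kcal/mol in electronic energy above the complex of the two partners at ωB97M-V/def2-TZVP//B3LYP-D3(BJ)/def2-SVP in the gas phase.

How far have the forming bonds C7-S4 and N8-C6 come by then, and does that count as early or late? At the transition state the two forming bonds stand, on average, at 38% of their change in bond order; under 40% counts as early and over 60% as late, so it is early; the per cent of the stretch measures something else, the place on the way.

Along the path the bonds change in one stage.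

Back to C7-S4 and N8-C6 once more: 74% of the way along the stretch of the path in which the bonds change, the electronic energy at B3LYP-D3(BJ)/def2-SVP in the gas phase lies 7.7 kcal/mol above the complex of the two partners; C7-S4 measures 2.19 Å (bond order 0.67), N8-C6 measures 1.73 Å (0.76).

The path goes on beyond the point at 74% of that stretch: the energy there is still 16.0 kcal/mol above the minimum at the product end of the path. The calculation gives a reaction energy of -8.3 kcal/mol in electronic energy between the minima at the two ends of the path at B3LYP-D3(BJ)/def2-SVP in the gas phase. On the same geometries the more reliable ωB97M-V/def2-TZVP gives this step a reaction energy of -16.8 kcal/mol.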